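`c1coc([C@@:8]23[CH:3]=[CH:1][C@@H:4]([CH:9]=[CH:6]2)[CH2:7][CH2:2]3)c1`

What has to be made and broken at C8-C2 and C4-C7 in `c1coc([C@@:8]23[CH:3]=[CH:1][C@@H:4]([CH:9]=[CH:6]2)[CH2:7][CH2:2]3)c1>>c1coc(-[c:8]2[cH:3][cH:1][cH:4][cH:9][cH:6]2)c1.[CH2:7]=[CH2:2]`?

The step drawn here, read from left to right, is a retro-Diels-Alder loss of an alkene from a bicyclooctadiene to an arene.

What is the reactant? The reactant `c1coc([C@:8]23[CH:6]=[CH:9][C@H:4]([CH:1]=[CH:3]2)[CH2:7][CH2:2]3)c1` has two bridgehead carbons, C8 and C4, joined by three bridges of two carbons each. The bridge of C3 and C1 and the bridge of C6 and C9 each hold a carbon-carbon double bond; the bridge of C2 and C7 is two methylene groups. C8 carries a furan ring through the ring carbon next to its oxygen, and C4 carries one hydrogen.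

Which bonds change? C8-C2 breaks and C4-C7 breaks: these two bonds tie the saturated bridge to the bridgeheads. C7-C2 rises to a double bond, and that bridge departs as ethene, `C=C`.

What is new in the other product? The two bridgeheads and the two unsaturated bridges now make a benzene ring, `[cH:4]1[cH:1][cH:3][c:8](-c2ccco2)[cH:6][cH:9]1`, with the furan ring on C8 and the hydrogen on C4.

Barriers from the reactant at its lowest located minimum, in electronic energy, in the gas phase, on geometries optimised at B3LYP-D3(BJ)/def2-SVP.

29.1 kcal/mol at M06-2X/def2-TZVP, 32.6 kcal/mol at ωB97M-V/def2-TZVP: this step's barrier moves by +3.5 kcal/mol between the two.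

Eight of ten of the 124 steps of its class computed alike show a move between +2.9 kcal/mol and +3.5 kcal/mol, with a median of +3.2 kcal/mol: this step lies at the upper edge of that span.

Take the barrier at M06-2X/def2-TZVP of a next step computed alike and add the median of its class; the barrier at ωB97M-V/def2-TZVP should lie within 0.3 kcal/mol of that: of the steps counted, eight of ten or more bear that out.

Left as it stands, this step's 29.1 kcal/mol at M06-2X/def2-TZVP lies 3.5 kcal/mol from its barrier at ωB97M-V/def2-TZVP; once the median is added the distance is 0.3 kcal/mol (the sum: 32.3 kcal/mol): within the allowance.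

This step belongs to the 124 steps counted.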